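The bonds to be made and broken are read off the labelled reaction: `C/[N:4]=[N+:6](\C)[N-:7]c1cccc(Cl)c1.Cl[C:5]#[CH:8]>>C[N:4]1[N:6](C)[N:7](c2cccc(Cl)c2)[CH:8]=[C:5]1Cl`. As drawn, from left to right, this step is a 1,3-dipolar cycloaddition of an azimine to an alkyne.

The azimine `C/[N:4]=[N+:6](\C)[N-:7]c1cccc(Cl)c1` is an open chain of three nitrogen atoms, N4, N6 and N7, with N6 in the middle. N4 carries a methyl group and is joined to N6 by a double bond. N6 carries the second methyl group and the formal positive charge. N7 carries the formal negative charge and a phenyl ring, and that ring has a chlorine atom in the meta position relative to the carbon bonded to N7. The alkyne `Cl[C:5]#[CH:8]` consists of two carbon atoms joined by a triple bond: C5 bears a chlorine atom and C8 bears a hydrogen atom.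

Two bonds form, N4-C5 and N7-C8, each joining an end of the nitrogen chain to an end of the alkyne. The methyl-bearing end of the chain, N4, meets the chlorine-bearing carbon, and the aryl-bearing end, N7, meets the hydrogen-bearing carbon. No bond breaks outright in the drawing. N4-N6 drops to a single bond, and C5-C8 drops from a triple to a double bond. The product `C[N:4]1[N:6](C)[N:7](c2cccc(Cl)c2)[CH:8]=[C:5]1Cl` is a neutral five-membered ring of N4, N6, N7, C8 and C5, in which N4 and N6 each bear a methyl group, N7 bears the chlorophenyl ring, C5 bears chlorine and C8 bears hydrogen.

Counted from the separated molecules: electronic energies, gas phase, geometries from B3LYP-D3(BJ)/def2-SVP throughout. At M06-2X/def2-TZVP this step's barrier is 16.7 kcal/mol, at ωB97M-V/def2-TZVP 15.3 kcal/mol: a move by -1.4 kcal/mol. That move has a median of -0.9 kcal/mol in its class (255 steps computed alike) and runs from -1.7 kcal/mol to -0.2 kcal/mol in eight of ten: this step lies inside that span. A next step of this class computed alike: its barrier at M06-2X/def2-TZVP plus the class's median, give or take 0.8 kcal/mol, is what to expect at ωB97M-V/def2-TZVP: it held in eight of ten or more of these steps. Held against this step: the sum, 15.8 kcal/mol, lies 0.5 kcal/mol from the barrier at ωB97M-V/def2-TZVP, 15.3 kcal/mol: inside the allowance.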